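How does this step run, and how high is its barrier: `CC(C)Sc1sc(C(=O)OCC)c(c1C#N)-c1[c:4]c(OC[CH:2]=[CH2:5])c(O)c(c1)O>>Oc1c(O)cc([c:4]2c1OC[C@@H:2]2[CH2:5])-c1c(sc(c1C#N)SC(C)C)C(=O)OCC`?

Begin with the drawing. C4 is a ring carbon of the benzene ring, it bears no hydrogen, and it carries the unpaired electron. One of its ring neighbours bears a thiophene ring, which holds an ester group, a cyano group and a sulfur-linked isopropyl group. The other neighbour bears the ether oxygen of the allyl group. That oxygen is joined to a methylene carbon, which is joined to C2, and C2 is double-bonded to the terminal carbon C5. Two hydroxy groups sit further round the benzene ring.

Now compare the two sides. C2-C4 forms, and C5-C2 becomes a single bond. In the product, C5 is a methylene carbon outside the new ring, and it carries the unpaired electron.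

Read left to right, the step is a five-membered ring closure by an aryl radical onto an allyl group.

Two questions are open. How far apart are C2 and C4 in the transition state, and how much of its double-bond length has C5-C2 kept there? The calculation shows C2-C4 of length 2.34 Å in the transition state and a C5-C2 distance of 1.34 Å at the saddle point. The other two pictures offer a C5-C2 distance of 1.32 Å at the start of the path and a C5-C2 distance of 1.48 Å at the product end. The closed ring has C2-C4 at 1.52 Å at the product end of the path.

What does the step cost, and what does it return? For the energies, the scale is gas-phase free energy (298 K and 1 atm, Grimme's treatment of low modes), from the starting minimum. The neural network potential OrbMol v2 supplied both energies and geometries. The reactant faces a barrier of 2.4 kcal/mol. Closing the ring comes with a -35.2 kcal/mol reaction energy between the two end minima. The path began from a single starting conformer. The potential stands in for ωB97M-V/def2-TZVPD.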